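Which bonds change in this step, and how far does its barrier depend on the calculation behind it?

Start with the drawing: `CS[C:1](=[S:7])[O:5][C:3](C)(C)[CH3:8]>>CS[C:1]([SH:7])=[O:5].C[C:3](C)=[CH2:8]`. As drawn, from left to right, this step is a Chugaev elimination. In the reactant `CS[C:1](=[S:7])[O:5][C:3](C)(C)[CH3:8]`, C1 carries a methylthio group, a double bond to S7 and a single bond to O5. O5 is joined to C3, a carbon bearing three methyl groups, and one of these, C8, holds the hydrogen H8 that takes part. H8-C8 breaks, C3-O5 breaks, and H8-S7 forms. At the saddle point, S7, C1, O5, C3, C8 and H8 make up a ring of six atoms. The products are `CS[C:1](=[O:5])[SH:7]`, where O5-C1 rises to a double bond, C1-S7 drops to a single bond and S7 now bears the former H8, and the alkene `[CH2:8]=[C:3](C)C`, where C8-C3 rises to a double bond.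

Geometries from B3LYP-D3(BJ)/def2-SVP; on them electronic energies in the gas phase, barriers from the reactant at its lowest located minimum. Between M06-2X/def2-TZVP and ωB97M-V/def2-TZVP this step's barrier moves by -1.8 kcal/mol: from 37.3 kcal/mol to 35.5 kcal/mol. The 105 steps of its class computed alike show -1.6 kcal/mol in the median for that change, eight of ten between -2.0 kcal/mol and -1.1 kcal/mol: this step lies inside that span. In eight of ten or more of these steps the class's median, added to the barrier at M06-2X/def2-TZVP, gave the barrier at ωB97M-V/def2-TZVP to within 0.5 kcal/mol: on a next step of the class computed alike allow for that much. Left as it stands, this step's 37.3 kcal/mol at M06-2X/def2-TZVP lies 1.8 kcal/mol from its barrier at ωB97M-V/def2-TZVP; the class's median added gives a sum of 35.7 kcal/mol, 0.2 kcal/mol away: within the allowance. This step is one of the 105 steps counted.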